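Student: In this rearrangement, which of the two main bonds moves first, and how high is the climb?

Let us begin with what the drawing shows. The reactant is `C/[CH:9]=[CH:6]/[CH2:8][O:4]/[CH:3]=[CH:7]\C#N`. An oxygen atom, O4, links two unsaturated pieces. On one side O4 is joined to the methylene carbon C8, which is joined to C6, and C6 is doubly bonded to C9; C9 carries a methyl group. On the other side O4 is joined to C3, which is doubly bonded to C7; C7 carries the cyano group. The product is `C[C@H:9]([CH:6]=[CH2:8])[C@@H:7](C#N)[CH:3]=[O:4]`. Comparing the two drawings, C7-C9 forms and O4-C8 breaks. C3-O4 rises to a double bond, and so an aldehyde appears. C8-C6 rises to a double bond, which leaves a terminal alkene. C7-C3 drops to a single bond and C6-C9 drops to a single bond. The reacting atoms form a ring of six atoms at the transition state, and its shape is a chair.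

What would one expect from the structures alone? The forecaster reasoned that the cyano group on C7 would stabilise negative character on the vinyl end and so bring the carbon-carbon bond forward. It thought that the methyl group on C9 would mildly hinder that approach and would favour cleavage of the carbon-oxygen bond. The forecaster judged that the cyano effect should dominate, so that C7-C9 would change before O4-C8. It expected all of this to happen in one pericyclic motion through one transition state, with no intermediate. For the height of the climb, the forecaster reasoned that both substituents would lower the barrier of the parent ether somewhat and that the method would underestimate it slightly. The forecaster argued that the gain from turning an enol ether into an aldehyde should place the transition state centrally.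

Now we walk along the path. Two conventions come before any number: unless something else is named, an energy here is an electronic energy at B3LYP-D3(BJ)/def2-SVP in the gas phase, and a barrier is counted from the minimum at the reactant end of the path; and the bond orders are of Wiberg's kind, in the IAO basis.

Look at the two ends of the six-atom chain and at the ether bond near the start of the stretch. 1% into the stretch of the path in which the bonds change, the electronic energy at B3LYP-D3(BJ)/def2-SVP in the gas phase stands at 11.7 kcal/mol above the minimum at the reactant end of the path; C7-C9 is 2.83 Å long (bond order 0.02), O4-C8 is 1.51 Å long (0.84).

The next place to look is the top of the profile, with the same two bonds in view. 43% into that stretch the energy stands at 25.7 kcal/mol; C7-C9 is 2.47 Å long (bond order 0.25), O4-C8 is 2.09 Å long (0.30). This point is the saddle point itself: the transition state comes at 43% of the stretch of the path in which the bonds change.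

How high is that top? For the geometry's own method the calculation yields a barrier in electronic energy above the minimum at the reactant end of the path at B3LYP-D3(BJ)/def2-SVP in the gas phase that comes to 25.7 kcal/mol. A single-point energy on the same geometries leads to a barrier in electronic energy above the minimum at the reactant end of the path at ωB97M-V/def2-TZVP//B3LYP-D3(BJ)/def2-SVP in the gas phase that comes to 31.3 kcal/mol. As for the height, the blind forecast of 25.0 kcal/mol for the barrier in electronic energy above the minimum at the reactant end of the path at B3LYP-D3(BJ)/def2-SVP in the gas phase was 0.7 kcal/mol too low, which counts as a hit.

Now your question about the sequence. O4-C8 reaches half of its change at 31% of the stretch of the path in which the bonds change, whereas C7-C9 reaches half of its change at 63% of that stretch. The blind forecast that C7-C9 would change before O4-C8 along the path does not hold: along the path O4-C8 changes before C7-C9.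

Where does the saddle point lie, judged by the bonds? The forecast that the transition state would be central holds: judged by how far the bond changes have come, the transition state is central.

That leaves the number of stages. On this, the forecast that the path would run in one stage holds: the path has a single stage.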